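`C/[CH:4]=[CH:10]/C.Fc1cc(F)cc([C:1](=[O:8])[O:7][OH:6])c1>>C[C@@H:4]1[C@@H:10](C)[O:6]1.Fc1cc(F)cc([C:1]([OH:8])=[O:7])c1`

`C/[CH:4]=[CH:10]/C.CC(C)[C:1](=[O:8])[O:7][OH:6]>>C[C@@H:4]1[C@@H:10](C)[O:6]1.CC(C)[C:1]([OH:8])=[O:7]`

Each of the two reactions drawn here, read from left to right, is an epoxidation of an alkene by a peracid (the Prilezhaev reaction).

Same in both, the 3,5-difluorophenyl member and the isopropyl member: the alkene is one and the same molecule, a four-carbon chain with its double bond between C4 and C10, a methyl group on each of those two carbons, trans as drawn. The peracid core is shared too: C1 has a double bond to O8 and a single bond to O7, O7 is bonded to O6, and O6 carries H6.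

Three bonds form and two break, the same ones in both members: C4-O6, C10-O6 and H6-O8 form; O6-H6 and O6-O7 break. O6 ends up bridging the two alkene carbons, and H6 ends up on O8. C4-C10 drops to a single bond. C1-O8 drops to a single bond as well, and O7-C1 rises to a double bond. Note for later: the carbonyl oxygen of the product acid is O7, and the hydroxyl oxygen is O8.

The one thing that differs is the group on C1. In the 3,5-difluorophenyl member it is a benzene ring with fluorine on both meta positions; in the isopropyl member it is a carbon bearing two methyl groups and a hydrogen. C1 keeps its three neighbours, and it is bonded directly to O7 and O8. The group therefore sits next to atoms that gain or lose a bond, and none of its own bonds changes.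

Products: the epoxide, a three-membered ring of two carbons and one oxygen, each carbon with a methyl group, the same in both members. Alongside it stands the carboxylic acid that keeps the changed group on C1.

Both kinds of energy rest on the geometries computed at B3LYP-D3(BJ)/def2-SVP, and the harmonic frequencies are computed there too; the level B3LYP-D3(BJ)/def2-SVP and the gas phase apply to every barrier here; no lower barrier is named where the two lie within 1.0 kcal/mol; both members' barriers are counted from the separated molecules; 298.15 K and 1 atm, ideal gas, are the conditions of the free energies; from two separated molecules a barrier in free energy also counts the free motion that is lost when the two move as one at the saddle point, which the electronic energy leaves out.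

The 3,5-difluorophenyl member comes to a barrier of 8.2 kcal/mol in electronic energy, the isopropyl member to one of 10.2 kcal/mol: the two lie 2.0 kcal/mol apart, and the 3,5-difluorophenyl member has the lower barrier.

The 3,5-difluorophenyl member's barrier stands at 18.8 kcal/mol and the isopropyl member's at 20.9 kcal/mol in free energy; the gap is 2.1 kcal/mol, and the lower barrier is the 3,5-difluorophenyl member's.

The barriers move by +10.6 kcal/mol for the 3,5-difluorophenyl member and by +10.7 kcal/mol for the isopropyl member between electronic energy and free energy; with its sign, as the isopropyl member's barrier less the 3,5-difluorophenyl member's, the gap reads +2.0 kcal/mol and then +2.1 kcal/mol: a move of 0.1 kcal/mol.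

With 551 pairs of 404 reactions of this class counted, the sizes of the moves have these medians: 10.9 kcal/mol for a barrier, 0.3 kcal/mol for a gap; for eight of ten gaps the move is 0.8 kcal/mol or less; of the 390 pairs whose gap is called in electronic energy, the order in free energy is the same in 361, the reverse in none and too close to call in 29; this pair is among those counted.

As for a further pair of this class, what the gap is in electronic energy serves as the estimate in free energy, and eight of ten stay within 0.8 kcal/mol of that; a barrier by itself moves by 10.9 kcal/mol in the median, at least twice as far as a gap (0.3 kcal/mol); what is counted is what the change of the kind of energy does to a pair's gap, not the error of the harmonic treatment.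

This pair's gap moves by 0.1 kcal/mol, within the allowance of 0.8 kcal/mol; and the order stands: the lower barrier is the 3,5-difluorophenyl member's in electronic energy and in free energy.

How often such an estimate holds was counted on some computed cases of the class; for further cases it may hold less often.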